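`O=[S@@:4]1[CH2:9][CH:8]=[CH:1][C@H:5](C(F)F)[O:3]1`

A: C5 carries the difluoromethyl group and is bonded to the ring oxygen O3. S4 holds the second oxygen outside the ring and is joined to O3 and to the methylene carbon C9. Between C9 and C5 lies the ring double bond C8-C1.

B: Then write out the whole step.

A: As a reaction: `O=[S@@:4]1[CH2:9][CH:8]=[CH:1][C@H:5](C(F)F)[O:3]1>>O=[S:4]=[O:3].FC(F)/[CH:5]=[CH:1]/[CH:8]=[CH2:9]`. The step drawn here, read from left to right, is a retro-hetero-Diels-Alder loss of sulfur dioxide from a sultine to a diene.

B: Which bonds change, going by the drawing?

A: C9-S4 and C5-O3 break. C8-C1 drops to a single bond, while C9-C8, C1-C5 and O3-S4 each rise to a double bond.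

B: What would one expect from the structures alone, before any energy is known?

A: The forecaster reasoned that the ring should be fragile because sulfur dioxide would be a very stable small molecule. It expected a barrier below that of the analogous carbon-carbon fragmentation.

B: And the overall energy of the step?

A: The forecaster reasoned that two ring bonds would be traded for one extra pi bond and a strong sulfur-oxygen double bond. Conjugation in the diene should partly compensate. In electronic energy the forecaster expected the fragmentation to be uphill.

B: Then how high is the saddle point?

A: The level is ωB97M-V/def2-TZVP//B3LYP-D3(BJ)/def2-SVP in the gas phase and the energies are given in electronic energy, unless something else is named; a barrier is counted from the reactant at its lowest located minimum. The calculation gives a barrier in electronic energy above the reactant at its lowest located minimum at ωB97M-V/def2-TZVP//B3LYP-D3(BJ)/def2-SVP in the gas phase that comes to 26.7 kcal/mol. On that height, the blind forecast of 25.0 kcal/mol for the barrier in electronic energy above the reactant at its lowest located minimum at ωB97M-V/def2-TZVP//B3LYP-D3(BJ)/def2-SVP in the gas phase came out 1.7 kcal/mol too low, which counts as a hit.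

B: Now change the kind of energy, one term at a time.

A: The next step up the ladder brings a barrier in electronic energy with zero-point energy above the reactant at its lowest located minimum at ωB97M-V/def2-TZVP//B3LYP-D3(BJ)/def2-SVP in the gas phase that comes to 24.9 kcal/mol. Beyond it stands a barrier in enthalpy above the reactant at its lowest located minimum at ωB97M-V/def2-TZVP//B3LYP-D3(BJ)/def2-SVP in the gas phase that comes to 25.1 kcal/mol.

B: What does the free energy of activation stand for?

A: It is the difference between the saddle point and the reactant once the thermal and entropic terms are included. For this ring the calculation has a barrier in free energy (harmonic, 1 atm) above the reactant at its lowest located minimum at ωB97M-V/def2-TZVP//B3LYP-D3(BJ)/def2-SVP in the gas phase that comes to 24.2 kcal/mol.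

B: And the low modes?

A: Their treatment yields a barrier in free energy (low modes after Grimme, 1 atm) above the reactant at its lowest located minimum at ωB97M-V/def2-TZVP//B3LYP-D3(BJ)/def2-SVP in the gas phase that comes to 24.5 kcal/mol.

B: The standard state?

A: That step leads to a barrier in free energy (harmonic, 1 M) above the reactant at its lowest located minimum at ωB97M-V/def2-TZVP//B3LYP-D3(BJ)/def2-SVP in the gas phase that comes to 24.2 kcal/mol, beside a barrier in free energy (low modes after Grimme, 1 M) above the reactant at its lowest located minimum at ωB97M-V/def2-TZVP//B3LYP-D3(BJ)/def2-SVP in the gas phase that comes to 24.5 kcal/mol.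

B: Keep the geometries and change the method. What then?

A: With the saddle point and the minima on both sides kept as optimised at B3LYP-D3(BJ)/def2-SVP, the barrier in electronic energy above the reactant at its lowest located minimum in the gas phase comes to 22.8 kcal/mol at B3LYP-D3(BJ)/def2-SVP, 27.7 kcal/mol at PBE0-D3(BJ)/def2-SVP, 22.9 kcal/mol at PBE0-D3(BJ)/def2-TZVP, 25.3 kcal/mol at ωB97X-D/def2-TZVP and 26.7 kcal/mol at ωB97M-V/def2-TZVP.

B: Set each against the level that made the geometries.

A: Set against B3LYP-D3(BJ)/def2-SVP, PBE0-D3(BJ)/def2-SVP//B3LYP-D3(BJ)/def2-SVP raises the barrier, counted from the reactant at its lowest located minimum, by 4.9 kcal/mol, both in electronic energy in the gas phase. Next, set against B3LYP-D3(BJ)/def2-SVP, PBE0-D3(BJ)/def2-TZVP//B3LYP-D3(BJ)/def2-SVP moves the barrier, counted from the reactant at its lowest located minimum, by 0.1 kcal/mol, which counts as about the same, both in electronic energy in the gas phase. Then, set against B3LYP-D3(BJ)/def2-SVP, ωB97X-D/def2-TZVP//B3LYP-D3(BJ)/def2-SVP raises the barrier, counted from the reactant at its lowest located minimum, by 2.5 kcal/mol, both in electronic energy in the gas phase.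

B: Where does the step lead?

A: The path ends with a 4.1 kcal/mol reaction energy in electronic energy between the minima at the two ends of the path at ωB97M-V/def2-TZVP//B3LYP-D3(BJ)/def2-SVP in the gas phase. The geometry's own level has a 7.4 kcal/mol reaction energy in electronic energy between the minima at the two ends of the path at B3LYP-D3(BJ)/def2-SVP in the gas phase. The fragments carry an 8.6 kcal/mol reaction energy in electronic energy between the separate, relaxed molecules of the two sides at ωB97M-V/def2-TZVP//B3LYP-D3(BJ)/def2-SVP in the gas phase. The blind forecast of 8.0 kcal/mol for the reaction energy in electronic energy between the separate, relaxed molecules of the two sides at ωB97M-V/def2-TZVP//B3LYP-D3(BJ)/def2-SVP in the gas phase came out 0.6 kcal/mol too low, which counts as a hit.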